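`C=C/[CH:5]=[N+:6](\C)[CH2-:4].C[C:1]#[C:3]C(F)(F)F>>C=C[C@H:5]1[N:6](C)[CH2:4][C:1](C)=[C:3]1C(F)(F)F`

`C=C/[CH:5]=[N+:6](\C)[CH2-:4].C[C:1]#[C:3]CO>>C=C[C@@H:5]1[N:6](C)[CH2:4][C:1](C)=[C:3]1CO`

The two reactions shown share their class: either one, taken from left to right as drawn, is a 1,3-dipolar cycloaddition of an azomethine ylide to an alkyne.

Both reactions use the same azomethine ylide, `C=C/[CH:5]=[N+:6](/[CH2-:4])C`, and both alkynes have a methyl group on C1 and a triple bond from C1 to C3. In the ylide, C5 carries a vinyl group and is double-bonded to N6, N6 carries a methyl group and a positive charge, and C4 is a methylene end with a negative charge. On the left-hand side of the trifluoromethyl member, this ylide stands with `C[C:1]#[C:3]C(F)(F)F`; on the left-hand side of the hydroxymethyl member, it stands with `C[C:1]#[C:3]CO`. The right-hand side of each holds one uncharged molecule, `C=C[C@@H:5]1[C:3](C(F)(F)F)=[C:1](C)[CH2:4][N:6]1C` for the trifluoromethyl member and `C=C[C@H:5]1[C:3](CO)=[C:1](C)[CH2:4][N:6]1C` for the hydroxymethyl member, with a five-membered ring of C5, N6, C4, C1 and C3. In both members, two bonds form: C5-C3 and C4-C1. C5-N6 drops to a single bond. C1-C3 is triple on the left-hand side and double on the right-hand side. The one changed group is the trifluoromethyl group of the trifluoromethyl member, which is the hydroxymethyl group in the hydroxymethyl member. On each side of both reactions, this group sits directly on C3, one of the atoms whose bonds change.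

For both members the reaction energy is taken between the separate, relaxed molecules of the two sides, right-hand side less left-hand side; the structures of reactants and products were optimised once, at B3LYP-D3(BJ)/def2-SVP, and both levels use them; only the level changes; the reaction energies stay electronic and in the gas phase; which member has the lower, that is the more negative, reaction energy is said only for differences above 1.0 kcal/mol.

The reaction energies at B3LYP/def2-SVP are -72.9 kcal/mol (the trifluoromethyl member) and -69.1 kcal/mol (the hydroxymethyl member); the trifluoromethyl member's reaction energy is the lower of the two, by 3.8 kcal/mol.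

At B3LYP-D3(BJ)/def2-SVP, -81.4 kcal/mol is computed as the reaction energy of the trifluoromethyl member, -78.1 kcal/mol as that of the hydroxymethyl member: the trifluoromethyl member is lower in reaction energy by 3.3 kcal/mol.

The difference, the hydroxymethyl member's reaction energy less the trifluoromethyl member's, is itself a reaction energy: that of a formal exchange, the hydroxymethyl member's reaction run forwards and the trifluoromethyl member's run backwards.

The shifts from B3LYP/def2-SVP to B3LYP-D3(BJ)/def2-SVP are -8.5 kcal/mol (the trifluoromethyl member) and -9.0 kcal/mol (the hydroxymethyl member); the difference reads +3.8 kcal/mol at B3LYP/def2-SVP and +3.3 kcal/mol at B3LYP-D3(BJ)/def2-SVP and so changes by 0.5 kcal/mol.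

For this class the count runs over 545 pairs, which draw on 374 reactions: this change of level shifts a reaction energy by 7.2 kcal/mol and the difference within a pair by 0.6 kcal/mol, median sizes; in eight pairs out of ten the difference changes by at most 1.1 kcal/mol; a lower member can be named at B3LYP/def2-SVP in 483 pairs: at B3LYP-D3(BJ)/def2-SVP the same member is lower in 462, the other in none, and the call is too close in 21; that count includes this pair.

If a further pair from the class is to be judged, take the difference at B3LYP-D3(BJ)/def2-SVP to be its value at B3LYP/def2-SVP: within 1.1 kcal/mol of that value eight times out of ten; of the 483 ranked pairs the ranking survives in 462; one reaction energy alone shifts by 7.2 kcal/mol in the median, at least double the 0.6 kcal/mol of a difference; whether either level is right in itself, these counts do not say.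

Held against that rule, this pair's difference changes by 0.5 kcal/mol, within the rule's 1.1 kcal/mol; and the trifluoromethyl member keeps the lower reaction energy from B3LYP/def2-SVP to B3LYP-D3(BJ)/def2-SVP.

How often such an estimate holds was counted on some computed cases of the class; for further cases it may hold less often.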